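Two reactions share one nitrone and differ in one group on the alkene. In `C[C:7]1=[N+:6]([O-:4])CCC1`, C7 carries a methyl group and stands double-bonded to N6, which holds the oxygen O4. The alkene `C/[CH:1]=[CH:9]/C=O` has a methyl group on C1 and a formyl group on C9, and the alkene `C/C=C/C` has a methyl group on each of these two carbons. The reaction of the formyl member is drawn as `C[C:7]1=[N+:6]([O-:4])CCC1.C/[CH:1]=[CH:9]/C=O>>C[C@@:7]12CCC[N:6]1[O:4][C@H:1](C)[C@H:9]2C=O`. C7-C9 forms and O4-C1 forms, and the methyl member makes the same two bonds. The group that varies stands on C9, an atom that gains a bond.

From these structures one would expect the nitrone to be the electron-rich partner, and the barrier should depend on how low the alkene's empty orbital lies. The forecaster reasoned that two methyl groups would raise that orbital in the methyl member. It reasoned that a conjugated formyl group would lower that orbital considerably. The forecaster expected the formyl member to have the lower barrier, and it guessed a definite size for the gap between the two.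

Here the level is ωB97M-V/def2-TZVP//B3LYP-D3(BJ)/def2-SVP in the gas phase, energies are told in electronic energy and a barrier is measured from the separated molecules, save where something else is named. Where a member can go endo or exo, its exo transition state is the one taken; the endo paths are not compared here. The blind forecast that the formyl member would have the lower barrier holds: the barrier in electronic energy above the separated molecules at ωB97M-V/def2-TZVP//B3LYP-D3(BJ)/def2-SVP in the gas phase for the methyl member, 20.0 kcal/mol, is higher than that for the formyl member, 8.7 kcal/mol. As for the size of the gap, the blind forecast of 4.0 kcal/mol for the gap by which the formyl member would lie below the other, both barriers taken in electronic energy above the separated molecules at ωB97M-V/def2-TZVP//B3LYP-D3(BJ)/def2-SVP in the gas phase, came out 7.3 kcal/mol too small. In the calculation, the barrier in electronic energy above the separated molecules at ωB97M-V/def2-TZVP//B3LYP-D3(BJ)/def2-SVP in the gas phase of the formyl member lies 11.3 kcal/mol below that of the methyl member. Next to this pair stands a second one: the barrier in electronic energy above the separated molecules at B3LYP-D3(BJ)/def2-SVP in the gas phase for the formyl member, 5.5 kcal/mol, is lower than that for the methyl member, 14.6 kcal/mol.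

What do the two transition states look like? The place to begin is how far the forming bonds have come. Bond orders are Wiberg bond orders in the IAO basis and charges are IAO charges, at B3LYP-D3(BJ)/def2-SVP. On average the two forming bonds stand at 40% of their change in bond order at the transition state of the methyl member, and on average the two forming bonds stand at 45% of their change in bond order at the transition state of the formyl member. The transition state of the methyl member is early, and the transition state of the formyl member is central.

How evenly do C7-C9 and O4-C1 share the change? At the transition state of the methyl member, C7-C9 and O4-C1 are about equally far along. Across the pair, the synchronicity at the transition state of the methyl member, 0.98, is larger than that at the transition state of the formyl member, 0.79.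

Where does the step end? The reaction energy in electronic energy between the separate, relaxed molecules of the two sides at ωB97M-V/def2-TZVP//B3LYP-D3(BJ)/def2-SVP in the gas phase for the formyl member, -26.2 kcal/mol, is higher than that for the methyl member, -30.6 kcal/mol.

Now the charges on the four reacting atoms. Start with the atom that carries the varied group. The charge on C9 at the transition state of the methyl member, -0.19 e, is more positive than that at the transition state of the formyl member, -0.28 e. Its new partner comes next: the charge on C7 at the transition state of the formyl member, 0.17 e, is more positive than that at the transition state of the methyl member, 0.11 e. Along the other forming bond, the charge on O4 at the transition state of the methyl member, -0.43 e, is more negative than that at the transition state of the formyl member, -0.40 e, and the charge on C1 at the transition state of the methyl member, -0.05 e, is more negative than that at the transition state of the formyl member, 0.01 e.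

Does the charge on C1 go along with the barrier in this pair?

In this pair the lower barrier in electronic energy above the separated molecules at ωB97M-V/def2-TZVP//B3LYP-D3(BJ)/def2-SVP in the gas phase goes with the more positive charge on C1 at the transition state.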